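The reactant end of the path holds two separate molecules, all their bonds still as drawn, and the reaction leading away from that end is `CC(=O)/[CH:1]=[N+:3](\C)[CH2-:4].N#C/[CH:5]=[CH:8]\C#N>>CC(=O)[C@@H:1]1[N:3](C)[CH2:4][C@H:8](C#N)[C@@H:5]1C#N`.

As drawn, from left to right, this step is a 1,3-dipolar cycloaddition of an azomethine ylide to an alkene.

The ylide, `[CH2-:4]/[N+:3](C)=[CH:1]/C(C)=O`, is built on an open chain of three atoms, C1, N3 and C4. C1 is joined to N3 by a double bond and bears one hydrogen and an acetyl group, which places a carbonyl carbon right next to this reacting atom. N3 bears a methyl group and the formal positive charge. C4 is a methylene end, with two hydrogens and the formal negative charge. The two ends of the ylide carry different groups as drawn: an acetyl group at C1, hydrogens alone at C4.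

The alkene, `N#C/[CH:5]=[CH:8]\C#N`, has C5 and C8 joined by a double bond. Each of these two carbons bears one hydrogen and one cyano group, and the two cyano groups stand on the same side of the double bond as drawn. The labels tell the two alkene carbons apart: C5 meets C1, and C8 meets C4.

Two new bonds join the molecules. C1-C5 forms between the acetyl-bearing end of the ylide and one cyano-bearing carbon of the alkene. C4-C8 forms between the methylene end and the other cyano-bearing carbon. C5-C8 and C1-N3 each drop to a single bond. Nothing is lost from either molecule in the step as drawn: every atom of both partners ends up in one product.

That product, `CC(=O)[C@H:1]1[C@@H:5](C#N)[C@@H:8](C#N)[CH2:4][N:3]1C`, contains a five-membered ring made of C1, C5, C8, C4 and N3. N3 is now a neutral tertiary amine nitrogen that keeps its methyl group, and the formal charges of the ylide are gone. C1 keeps its acetyl group, C5 and C8 keep their cyano groups, and C4 keeps its two hydrogens. The product is drawn with three stereocentres, at C1, C5 and C8.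

The saddle point between these two ends has the endo shape, with the acetyl carbonyl group s-cis to the reacting C1-N3 double bond. A path followed from it down to both ends gives the measure of how far the two new bonds have come there.

At B3LYP-D3(BJ)/def2-SVP in the gas phase: electronic energies, counted from the complex of the two partners; a bond's progress is the share made of its change in Wiberg bond order between the path's two ends.

1.7 kcal/mol is the barrier, -32.6 kcal/mol the reaction energy.

The saddle point in numbers: C1-C5 2.47 Å (bond order 0.24) and C4-C8 2.29 Å (bond order 0.31).

There the two forming bonds have come 23% of their way on the mean; in its class, 258 steps computed alike, the median is 27% and eight of ten lie between 20% and 30%: this step lies inside that span.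

Of these steps the half with a reaction energy of -43.0 kcal/mol or under has its saddle points at a median of 26%, the other half at 27%: within a point of each other: in this class the two halves do not part; this step is of the less downhill half.

Three classes computed alike, in the order of their median reaction energies, each with that median and with the median of how far the bonds have come at its saddle points: this step's own class, 258 steps: -43.0 kcal/mol, 27%; 90 steps of the kind a Wolff rearrangement: -23.2 kcal/mol, 40%; 32 steps of the kind a [2+2] cycloreversion of a cyclobutanone to a ketene and an alkene: +22.7 kcal/mol, 52%.

In this step's class the bonds have come within 7 points of the class's median in eight of ten or more of the steps: so much to allow for on a next step of the class. On the same geometries the more reliable ωB97M-V/def2-TZVP gives this step a reaction energy of -45.6 kcal/mol. At ωB97M-V/def2-TZVP the median reaction energy for this step's class would be about -52 kcal/mol in place of -43.0 kcal/mol. At ωB97M-V/def2-TZVP the median reaction energy for the Wolff rearrangement would be about -33 kcal/mol in place of -23.2 kcal/mol.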